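On seeing `C/[C:10]([N:3]=[CH2:9])=[N:2]/[CH:6]1[O:4][CH2:5]1>>C[C:10](=[N:3]/[CH3:9])/[N:2]=[CH:6]\[CH:5]=[O:4]`, the forecaster thought of an intramolecular hydrogen transfer coupled to the opening of a three-membered ring. In the reactant that ring holds C5, C6 and O4. C6 carries N2, which is double bonded to C10; C10 also bears a methyl group and N3, and N3 is double bonded to the terminal methylene carbon C9. In the product the former H5 sits on C9, which has become a methyl carbon, and C5 is a carbonyl carbon. C9-H5 forms, C5-H5 breaks and C6-O4 breaks. C5-O4 rises to a double bond, C6-N2 rises to a double bond and C10-N3 rises to a double bond, while C10-N2 drops to a single bond and C9-N3 drops to a single bond.

The forecaster reasoned that the electrons would run around a closed loop of atoms: C5-H5 would supply them toward C9, the two imine double bonds would shift along the chain, and C6-O4 would collapse into a carbonyl group on C5. Loss of the three-membered ring and gain of a carbonyl group and an extended conjugated system should supply a strong driving force. The forecaster argued that this force should moderate the barrier. A hydrogen transfer between two carbons through a long and somewhat floppy loop would demand considerable geometric organisation. The electron count of the cyclic array was thought to be less than ideal for a concerted suprafacial shift. The forecaster judged that the demands of the loop should be offset by the driving force only in part. Hydrogen transfer between carbons of similar type should be close to symmetric, so C5-H5 was expected to stretch clearly beyond a normal bond and stop short of the midpoint with the forming C9-H5. The forecaster expected C6-O4 to have gone a good part of the way toward breaking, assisted by developing imine conjugation at C6. Carbonyl character at C5 should develop as the hydrogen departs. The forecaster concluded that the transition state would be central, with ring cleavage partly advanced and the hydrogen in mid-transfer.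

What follows is electronic energy at M06-2X/def2-TZVP on geometries from B3LYP-D3(BJ)/def2-SVP in the gas phase wherever nothing else is named, with each barrier counted from the minimum at the reactant end of the path. In the calculation, with the saddle point and the minima on both sides kept as optimised at B3LYP-D3(BJ)/def2-SVP, the barrier in electronic energy above the minimum at the reactant end of the path in the gas phase comes to 40.4 kcal/mol at B3LYP-D3(BJ)/def2-SVP, 51.7 kcal/mol at ωB97M-V/def2-TZVP and 54.3 kcal/mol at M06-2X/def2-TZVP. The blind forecast of 38.0 kcal/mol for the barrier in electronic energy above the minimum at the reactant end of the path at M06-2X/def2-TZVP//B3LYP-D3(BJ)/def2-SVP in the gas phase came out 16.3 kcal/mol too low. The step as a whole carries a reaction energy of -13.1 kcal/mol in electronic energy between the minima at the two ends of the path at M06-2X/def2-TZVP//B3LYP-D3(BJ)/def2-SVP in the gas phase. The path has a single stage.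

Next come the bonds at the migrating hydrogen. The carbon that gives it up has C5-H5 at 1.10 Å at the reactant end of the path and then C5-H5 at 1.21 Å at the transition state. The forecast of 1.35 Å for C5-H5 came out 0.14 Å too long. The ring bond that opens has C6-O4 at 1.43 Å at the reactant end of the path and then C6-O4 at 1.97 Å at the transition state. The forecast of 2.00 Å for C6-O4 came out 0.03 Å too long, which counts as a hit. The receiving carbon has C9-H5 at 1.53 Å, and the finished bond stands at C9-H5 at 1.11 Å at the product end of the path.

By bond order is meant the Wiberg bond order in the IAO basis, by charge the IAO charge, at B3LYP-D3(BJ)/def2-SVP. The three bonds that are made or broken show a bond order of 0.26 for C9-H5 at the transition state, a bond order of 0.65 for C5-H5 and a bond order of 0.40 for C6-O4. The chain from C6 to C10 has a bond order of 1.47 for C6-N2 and a bond order of 1.35 for C10-N2. Beyond C10 stand a bond order of 1.42 for C10-N3 and a bond order of 1.52 for C9-N3. The carbonyl group in the making has a bond order of 1.23 for C5-O4. The atom C5 appears as C5 with a charge of -0.07 e at the reactant end of the path and then C5 with a charge of 0.05 e at the transition state, and the oxygen is a separate case, with O4 with a charge of -0.43 e at the reactant end of the path and then O4 with a charge of -0.46 e at the transition state.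

How far has each bond come? C5-H5 has made 31% of its change in bond order, and C9-H5 has made 27% of its change in bond order. C6-O4 has made 60% of its change in bond order. At the transition state, C6-O4 is further along than C5-H5. The three forming and breaking bonds have made 39% of their change in bond order on average at the transition state. The blind forecast that the transition state would be central does not hold: this is an early transition state.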